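`C[C:6]#[N+:4][CH2-:1].c1cncc([C:9]#[CH:3])c1`

Start with what sits on the reacting atoms. C6 bears a methyl group and is triple-bonded to N4, and N4 in turn holds the methylene end C1. N4 carries the formal plus charge and C1 the formal minus charge. In the other partner, C9 of the alkyne bears a pyridine ring, and C3 at the far end of the triple bond bears one hydrogen. The reaction as drawn is `C[C:6]#[N+:4][CH2-:1].c1cncc([C:9]#[CH:3])c1>>C[C:6]1=[N:4][CH2:1][CH:3]=[C:9]1c1cccnc1`.

As drawn, from left to right, this step is a 1,3-dipolar cycloaddition of a nitrile ylide to an alkyne.

The drawing has two new bonds, C6-C9 and C1-C3. The product holds a five-membered ring with one nitrogen, and the methyl group and the pyridine ring sit on neighbouring ring carbons.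

The forecaster reasoned that C1 would hold a high-lying filled orbital, with the methyl group on C6 feeding it. It reasoned that the pyridine ring would lower the empty orbital of the alkyne. It concluded that this orbital match should give a low barrier at a small distortion cost. The forecaster argued that quenching the charge-separated dipole and forming two strong sigma bonds would make the step strongly exothermic. Conjugation of the new ring double bond with the pyridine ring should add to that.

How high is the climb, then? One convention first: unless the sentence names something else, read every energy as electronic energy at ωB97M-V/def2-TZVP on geometries from B3LYP-D3(BJ)/def2-SVP in the gas phase and every barrier as measured from the separated molecules. The calculation finds a 6.6 kcal/mol barrier at ωB97M-V/def2-TZVP//B3LYP-D3(BJ)/def2-SVP in the gas phase, in electronic energy, above the separated molecules. The blind forecast of 7.0 kcal/mol for the barrier in electronic energy above the separated molecules at ωB97M-V/def2-TZVP//B3LYP-D3(BJ)/def2-SVP in the gas phase was 0.4 kcal/mol too high, which counts as a hit.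

Now swap the method and keep the structures. Level after level on the same structures (the saddle point and the minima on both sides, from B3LYP-D3(BJ)/def2-SVP), the barrier in electronic energy above the separated molecules in the gas phase reads 3.5 kcal/mol at B3LYP-D3(BJ)/def2-SVP, 5.6 kcal/mol at M06-2X/6-311+G(d,p), 6.7 kcal/mol at M06-2X/def2-TZVP, 7.6 kcal/mol at ωB97X-D/def2-TZVP and 6.6 kcal/mol at ωB97M-V/def2-TZVP. Take the shifts one at a time. First, going from B3LYP-D3(BJ)/def2-SVP to M06-2X/6-311+G(d,p)//B3LYP-D3(BJ)/def2-SVP, in electronic energy in the gas phase, raises the barrier, counted from the separated molecules, by 2.1 kcal/mol. Next, going from B3LYP-D3(BJ)/def2-SVP to M06-2X/def2-TZVP//B3LYP-D3(BJ)/def2-SVP, in electronic energy in the gas phase, raises the barrier, counted from the separated molecules, by 3.2 kcal/mol. Then going from B3LYP-D3(BJ)/def2-SVP to ωB97X-D/def2-TZVP//B3LYP-D3(BJ)/def2-SVP, in electronic energy in the gas phase, raises the barrier, counted from the separated molecules, by 4.1 kcal/mol.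

Solvent comes last. To begin with, going from the gas phase to a conductor-like polarizable continuum model of acetonitrile at B3LYP-D3(BJ)/def2-SVP, in electronic energy, raises the barrier, counted from the separated molecules, by 1.4 kcal/mol. Also, going from the gas phase to the SMD (solvation model based on density) continuum model of acetonitrile at B3LYP-D3(BJ)/def2-SVP, in electronic energy, raises the barrier, counted from the separated molecules, by 1.5 kcal/mol. The other solvent comes next: going from the gas phase to a conductor-like polarizable continuum model of toluene at B3LYP-D3(BJ)/def2-SVP, in electronic energy, moves the barrier, counted from the separated molecules, by 0.8 kcal/mol: the two values count as about the same. Finally, going from the gas phase to the SMD (solvation model based on density) continuum model of toluene at B3LYP-D3(BJ)/def2-SVP, in electronic energy, raises the barrier, counted from the separated molecules, by 1.2 kcal/mol.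

That leaves where the step leads. The path shows a -86.4 kcal/mol reaction energy at B3LYP-D3(BJ)/def2-SVP in the gas phase, in electronic energy, between the minima at the two ends of the path. The same path has a -91.9 kcal/mol reaction energy at ωB97M-V/def2-TZVP//B3LYP-D3(BJ)/def2-SVP in the gas phase, in electronic energy, between the minima at the two ends of the path. The two sides show a -96.3 kcal/mol reaction energy at ωB97M-V/def2-TZVP//B3LYP-D3(BJ)/def2-SVP in the gas phase, in electronic energy, between the separate, relaxed molecules of the two sides. The blind forecast of -66.0 kcal/mol for the reaction energy in electronic energy between the separate, relaxed molecules of the two sides at ωB97M-V/def2-TZVP//B3LYP-D3(BJ)/def2-SVP in the gas phase was 30.3 kcal/mol too high.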